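`[H]/[N:3]=[C:4](/[C:2](O)=[CH:5]\C)[NH2:7]`

Bonds to keep straight for this step: N7-C5 forms and C4-N7 breaks. The whole change is `[H]/[N:3]=[C:4](/[C:2](O)=[CH:5]\C)[NH2:7]>>C[CH:5]([C:2](O)=[C:4]=[NH:3])[NH2:7]`. In the reactant `[H]/[N:3]=[C:4](/[C:2](O)=[CH:5]\C)[NH2:7]` the amino nitrogen N7 is attached to C4, the carbon that also carries the imine nitrogen N3. C4 is joined to C2, which bears the hydroxyl group, and C2 is double-bonded to C5, the carbon with the methyl group. In the product `C[CH:5]([C:2](O)=[C:4]=[NH:3])[NH2:7]` N7 is attached to C5. Reading the two drawings side by side: C2-C5 drops to a single bond, and C2-C4 rises to a double bond. C4 ends up with a double bond on either side, one to C2 and one to N3.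

At the saddle point four of the five labelled atoms make up a ring, and one of the changing bonds lies outside that ring. The saddle point and the minima on both sides were optimised at B3LYP-D3(BJ)/def2-SVP in the gas phase; every other level is a single point on those structures.

Questions for later reference. How high is the barrier for moving the amino group across? What does going from the geometry's own level to each of the other levels do to that number?

Convention before any energy: what follows is electronic energy at B3LYP-D3(BJ)/def2-SVP in the gas phase wherever nothing else is named, with each barrier counted from the minimum at the reactant end of the path.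

Shifts, taking the levels by name. With the same basis set, set against B3LYP-D3(BJ)/def2-SVP, B3LYP/def2-SVP//B3LYP-D3(BJ)/def2-SVP moves the barrier, counted from the minimum at the reactant end of the path, by 0.2 kcal/mol, which counts as about the same, both in electronic energy in the gas phase. For the next level, set against B3LYP-D3(BJ)/def2-SVP, M06-2X/def2-TZVP//B3LYP-D3(BJ)/def2-SVP moves the barrier, counted from the minimum at the reactant end of the path, by 0.3 kcal/mol, which counts as about the same, both in electronic energy in the gas phase. For the remaining one, set against B3LYP-D3(BJ)/def2-SVP, ωB97M-V/def2-TZVP//B3LYP-D3(BJ)/def2-SVP lowers the barrier, counted from the minimum at the reactant end of the path, by 1.3 kcal/mol, both in electronic energy in the gas phase.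

Now the barriers themselves, same order of levels: with the saddle point and the minima on both sides kept as optimised at B3LYP-D3(BJ)/def2-SVP, the barrier in electronic energy above the minimum at the reactant end of the path in the gas phase comes to 78.6 kcal/mol at B3LYP-D3(BJ)/def2-SVP, 78.4 kcal/mol at B3LYP/def2-SVP, 78.3 kcal/mol at M06-2X/def2-TZVP and 77.3 kcal/mol at ωB97M-V/def2-TZVP.

Reaction energies, kept apart from the barriers. At the geometry's own level the step has a reaction energy in electronic energy between the minima at the two ends of the path at B3LYP-D3(BJ)/def2-SVP in the gas phase that comes to 34.9 kcal/mol. The second level yields a reaction energy in electronic energy between the minima at the two ends of the path at B3LYP/def2-SVP//B3LYP-D3(BJ)/def2-SVP in the gas phase that comes to 34.4 kcal/mol. The third level comes with a reaction energy in electronic energy between the minima at the two ends of the path at M06-2X/def2-TZVP//B3LYP-D3(BJ)/def2-SVP in the gas phase that comes to 30.7 kcal/mol. For the fourth level I note a reaction energy in electronic energy between the minima at the two ends of the path at ωB97M-V/def2-TZVP//B3LYP-D3(BJ)/def2-SVP in the gas phase that comes to 31.1 kcal/mol.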